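Which groups sit around the reacting atoms of this nitrile ylide, and which bonds change on the way to the azatriene?

Look at the groups on and next to the reacting atoms in the drawing: `C[C:3]#[N+:4][CH-:9]/[C:10](C)=[C:7](/C(F)(F)F)[CH3:1]>>C/[CH:3]=[N:4]/[CH:9]=[C:10](/C)[C:7](C(F)(F)F)=[CH2:1]`. As drawn, from left to right, this step is a [1,6] shift of hydrogen from a methyl group, cis to the dipole on the far carbon of the vinyl group, to the nitrile carbon of a C-vinyl nitrile ylide, giving a 2-azatriene.

The left side is the nitrile ylide. C3 bears a methyl group and a triple bond to N4, which carries the formal positive charge. N4 is bonded to C9, a carbon with one hydrogen and the formal negative charge. C9 is bonded to C10, which bears a methyl group and a double bond to C7. C7 bears a trifluoromethyl group and C1, the methyl carbon that carries H1.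

The right side is the azatriene, an open chain without formal charges. H1-C3 is the new bond, and H1-C1 breaks: H1 passes from C1 to C3. C3 then bears the former H1 beside its methyl group, and its triple bond to N4 is a double bond on this side. C1-C7 rises to a double bond, and C1 becomes a methylene end. C10-C9 rises to a double bond. C7-C10 drops to a single bond.

Each reaction energy is taken between the reactant and the product, each at its lowest located minimum; the two levels differ in how the energy is computed, not in the structures: the geometries are those of B3LYP-D3(BJ)/def2-SVP; the energies are electronic, in the gas phase. At B3LYP-D3(BJ)/def2-SVP this step's reaction energy is -18.4 kcal/mol; at ωB97M-V/def2-TZVP it is -23.7 kcal/mol; that is a shift of -5.3 kcal/mol. Over 166 counted steps of this class, the median shift is -4.0 kcal/mol, with eight of ten between -5.5 kcal/mol and -2.6 kcal/mol; this step, not one of those counted, lies inside that span. Given a further step of the class, the estimate of the reaction energy at ωB97M-V/def2-TZVP is the value at B3LYP-D3(BJ)/def2-SVP less 4.0 kcal/mol, with a margin of 1.5 kcal/mol, that span's farthest reach from its median; such a margin covers the move from one level to the other and says nothing of the error left at the second. For this step the rule yields -18.4 kcal/mol less 4.0 kcal/mol, that is -22.4 kcal/mol, against -23.7 kcal/mol at ωB97M-V/def2-TZVP, 1.3 kcal/mol away, inside the margin; if the 4.0 kcal/mol is left out, the gap comes to 5.3 kcal/mol.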